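A: Start from the drawing. `NS(=O)(=O)c1cc(Cl)[c:4]([NH:2][C:7]([C@H:3]2C[C@H]2C(=O)N2CCCc3cc(Cl)cc(Cl)c32)=[O:5])[cH:6]c1`

B: From the far end, a tetrahydroquinoline with chlorines on its benzene ring has its nitrogen joined to a carbonyl on a cyclopropane. The neighbouring cyclopropane carbon, C3, carries C7, which holds O5 and N2. N2 carries H2 and the aryl carbon C4, and that ring has a chlorine beside C4, C6 on the other side and a sulfonamide opposite.

A: The moving part is C7-N2. No bond forms or breaks: this is a rotation around the bond from carbon to nitrogen of an N-aryl amide.

B: Where do the numbers come from?

A: The energies and geometries are those of OrbMol v2, a neural network potential. The forecast came first, from the drawing alone.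

B: The forecaster saw H2 on the side of O5 at the start, which put the aryl ring on the cyclopropyl side in the less favoured cis arrangement, and judged that the motion ran downhill to the normal trans form. In the end form the ring could lie nearly flat against the amide, with H2 touching the ortho chlorine and the hydrogen on C6 touching O5, while the start pressed the twisted ring against the cyclopropane. The barrier, the forecaster reasoned, came from breaking the overlap of the nitrogen lone pair with the carbonyl at C7. That overlap looked already weakened, as the aryl ring drew on the lone pair with help from the para sulfonamide and ortho chlorine, and the cyclopropyl group gave a little to the carbonyl. Counting from the higher cis start took the expected climb down further still. At the saddle the forecaster pictured the lone pair out of overlap, the nitrogen pyramidalised and the axis stretched toward a single bond.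

A: The scale is gas-phase electronic energy, from the starting minimum. The turn takes a climb of 17.9 kcal/mol to the saddle point. One starting conformer underlies the barrier. The forecast of 12.0 kcal/mol for the barrier proved 5.9 kcal/mol too low.

B: And the end point?

A: The second minimum sits 1.5 kcal/mol below the first. The guess for end minus start, -4.0 kcal/mol, was 2.5 kcal/mol too low. From there the path has a return barrier of 19.4 kcal/mol.

B: Which atoms sit by O5?

A: The side of O5 is held by H2 before the turn and by C4 after the turn. Before the turn the dihedral angle O5-C7-N2-H2 is about 10°, at the saddle point 68°, after the turn about -175°. The torsion angle O5-C7-N2-C4 runs from about -165° through -53° in the transition state to about 0°. At the transition state both groups on N2 lean toward O5, one on each face of the carbonyl plane.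

B: And the axis?

A: C7-N2 runs from 1.37 Å through 1.46 Å at the transition state to 1.37 Å. The guess for the axis at the saddle point, 1.43 Å, was 0.03 Å too short. C7-O5 stands at 1.21 Å at the saddle point, against 1.22 Å before the turn and 1.22 Å after the turn. Before the turn C7-C3 is 1.49 Å, at the transition state 1.47 Å, after the turn 1.49 Å. The angle sum at N2 is 360° before the turn, about 330° at the saddle point and 360° after the turn.

B: Does anything else move?

A: C4-N2 turns as well on the way. At the saddle point the twist about C4-N2 (zero when flat) comes to about 80°; it is about 40° before the turn and about 10° after the turn.

B: What stands behind those numbers?

A: The potential approximates ωB97M-V in def2-TZVPD.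

B: Where did the search stop?

A: Only one of the two paths over the top was followed.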